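Start with the substituents. On the alkene `C/[CH:6]=[CH:2]/C1CCCC1`, C6 bears a methyl group and one hydrogen, C2 bears a cyclopentyl ring and one hydrogen, and the two groups are drawn trans across the C2-C6 double bond. The other molecule, `[N-:3]=[N+:7]=[O:9]`, is an open chain of three atoms with nothing attached: N3 at one end with a negative formal charge, N7 in the middle with a positive one, and O9 at the other end. The product is drawn as `C[C@H:6]1[N:3]=[N:7][O:9][C@@H:2]1C1CCCC1`. As drawn, from left to right, this step is a 1,3-dipolar cycloaddition of nitrous oxide to an alkene. Two bonds form: O9-C2 joins the oxygen end of the chain to the carbon with the cyclopentyl ring, and N3-C6 joins the nitrogen end to the carbon with the methyl group. C2-C6 drops to a single bond, and O9-N7 drops to a single bond as well. What is new in the product is a five-membered ring with both formal charges gone; C2 now bears O9 and C6 now bears N3, and each carbon keeps its hydrogen and its substituent. Counted from the separated molecules: electronic energies, gas phase, geometries from B3LYP-D3(BJ)/def2-SVP throughout. From B3LYP/def2-SVP to B3LYP-D3(BJ)/def2-SVP this step's barrier goes from 28.2 kcal/mol to 22.3 kcal/mol: by -5.9 kcal/mol. The moves of 284 steps computed alike in its class have the median -5.6 kcal/mol; eight of ten of those steps lie between -6.5 kcal/mol and -4.7 kcal/mol: this step lies inside that span. Take what B3LYP/def2-SVP gives for the barrier of a next step computed alike, add the class's median, and the result estimates the B3LYP-D3(BJ)/def2-SVP barrier within an allowance of 0.9 kcal/mol: the sum lay that near in eight of ten or more of the steps counted. Left as they are, this step's two barriers are 5.9 kcal/mol apart; the median puts the sum at 22.6 kcal/mol, a distance of 0.3 kcal/mol: within the allowance. The 284 steps counted include this step.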